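`N#CC[N:4]=[N+:3]=[N-:5].Fc1ccccc1C[C:9]#[CH:6]`

N4 of the azide carries a cyanomethyl group, C9 of the alkyne carries a methylene group joined to a fluorinated benzene ring, and C6 bears a hydrogen. The reaction as drawn is `N#CC[N:4]=[N+:3]=[N-:5].Fc1ccccc1C[C:9]#[CH:6]>>N#CC[n:4]1[n:3][n:5][c:9](Cc2ccccc2F)[cH:6]1`. N4-C6 and N5-C9 are the new bonds, and the atoms N4, N3, N5, C9 and C6 close into a five-membered ring. The cyanomethyl group stays on N4 in the product, and the fluorobenzyl group stays on C9, next to the ring nitrogen N5. The step drawn here, read from left to right, is a 1,3-dipolar cycloaddition of an azide to an alkyne.

One would expect both pi systems to distort before bonding stabilization sets in. The forecaster reasoned that the cyanomethyl group would pull electrons inductively and lower the azide's accepting orbital. It expected that pull to trim the barrier a little. The forecaster judged the fluorobenzyl group to have small electronic influence through its methylene spacer. The forecaster expected a negative reaction energy because two pi bonds would be traded for two sigma bonds and because an aromatic five-membered ring would be created.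

How high is the climb? Unless something else is named, barriers are counted from the complex of the two partners and given in electronic energy, in the gas phase, at ωB97M-V/def2-TZVP//B3LYP-D3(BJ)/def2-SVP. The calculation arrives at a barrier that comes to 24.7 kcal/mol in electronic energy above the complex of the two partners at ωB97M-V/def2-TZVP//B3LYP-D3(BJ)/def2-SVP in the gas phase. The blind forecast of 26.5 kcal/mol for the barrier in electronic energy above the complex of the two partners at ωB97M-V/def2-TZVP//B3LYP-D3(BJ)/def2-SVP in the gas phase lies 1.8 kcal/mol over the calculated value and counts as a hit.

The electronic energy is one kind among several. Zero-point energy included, the step shows a barrier that comes to 24.6 kcal/mol in electronic energy with zero-point energy above the complex of the two partners at ωB97M-V/def2-TZVP//B3LYP-D3(BJ)/def2-SVP in the gas phase. The enthalpy of activation is the enthalpy difference between the saddle point and the starting complex: the electronic energy difference plus the zero-point and thermal corrections. Enthalpy yields a barrier that comes to 23.7 kcal/mol in enthalpy above the complex of the two partners at ωB97M-V/def2-TZVP//B3LYP-D3(BJ)/def2-SVP in the gas phase. Harmonic free energy gives a barrier that comes to 26.1 kcal/mol in free energy (harmonic, 1 atm) above the complex of the two partners at ωB97M-V/def2-TZVP//B3LYP-D3(BJ)/def2-SVP in the gas phase. A change of standard state produces a barrier that comes to 26.1 kcal/mol in free energy (harmonic, 1 M) above the complex of the two partners at ωB97M-V/def2-TZVP//B3LYP-D3(BJ)/def2-SVP in the gas phase. The separate treatment of low modes brings a barrier that comes to 25.5 kcal/mol in free energy (low modes after Grimme, 1 atm) above the complex of the two partners at ωB97M-V/def2-TZVP//B3LYP-D3(BJ)/def2-SVP in the gas phase. With that treatment and the second standard state, the step has a barrier that comes to 25.5 kcal/mol in free energy (low modes after Grimme, 1 M) above the complex of the two partners at ωB97M-V/def2-TZVP//B3LYP-D3(BJ)/def2-SVP in the gas phase.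

Next the level of theory changes while the structures stay. Keeping the structures of the saddle point and of the minima on both sides as B3LYP-D3(BJ)/def2-SVP gave them, the barrier in electronic energy above the complex of the two partners in the gas phase is 21.1 kcal/mol at B3LYP-D3(BJ)/def2-SVP, 19.8 kcal/mol at B3LYP/6-31G(d), 27.1 kcal/mol at M06-2X/def2-TZVP, 26.6 kcal/mol at ωB97X-D/def2-TZVP and 24.7 kcal/mol at ωB97M-V/def2-TZVP. Going from B3LYP-D3(BJ)/def2-SVP to B3LYP/6-31G(d)//B3LYP-D3(BJ)/def2-SVP, in electronic energy in the gas phase, lowers the barrier, counted from the complex of the two partners, by 1.3 kcal/mol. In the other direction, going from B3LYP-D3(BJ)/def2-SVP to M06-2X/def2-TZVP//B3LYP-D3(BJ)/def2-SVP, in electronic energy in the gas phase, raises the barrier, counted from the complex of the two partners, by 6.0 kcal/mol. Likewise, going from B3LYP-D3(BJ)/def2-SVP to ωB97X-D/def2-TZVP//B3LYP-D3(BJ)/def2-SVP, in electronic energy in the gas phase, raises the barrier, counted from the complex of the two partners, by 5.5 kcal/mol.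

Solvent enters last, in continuum form. The barrier, counted from the complex of the two partners, falls by 1.5 kcal/mol on the way from the gas phase into the SMD (solvation model based on density) continuum model of acetonitrile, at B3LYP-D3(BJ)/def2-SVP, in electronic energy. Turning to toluene, the barrier, counted from the complex of the two partners, falls by 1.4 kcal/mol on the way from the gas phase into the SMD (solvation model based on density) continuum model of toluene, at B3LYP-D3(BJ)/def2-SVP, in electronic energy. With a second continuum model of toluene, the barrier, counted from the complex of the two partners, moves by 0.5 kcal/mol on the way from the gas phase into a conductor-like polarizable continuum model of toluene, at B3LYP-D3(BJ)/def2-SVP, in electronic energy: the two values count as about the same.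

The step ends at the product `N#CCn1cc(Cc2ccccc2F)nn1`. The path shows a -67.7 kcal/mol reaction energy in electronic energy between the minima at the two ends of the path at B3LYP-D3(BJ)/def2-SVP in the gas phase. The step has a -69.4 kcal/mol reaction energy in electronic energy between the minima at the two ends of the path at ωB97M-V/def2-TZVP//B3LYP-D3(BJ)/def2-SVP in the gas phase. The blind forecast of -64.0 kcal/mol for the reaction energy in electronic energy between the minima at the two ends of the path at ωB97M-V/def2-TZVP//B3LYP-D3(BJ)/def2-SVP in the gas phase lies 5.4 kcal/mol over the calculated value.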